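What happens when this nitrile oxide meets this nitroalkene, and how high is the barrier?

Start with the groups on the reacting atoms. The nitrile oxide is `FC(F)(F)[C:9]#[N+:6][O-:2]`. A trifluoromethyl group sits on C9, and C9 is joined by a triple bond to N6, which carries O2. As drawn, N6 bears a formal plus charge and O2 a formal minus charge. The alkene is `O=[N+]([O-])/[CH:3]=[CH:5]/C(F)(F)F`. C3 and C5 share a double bond and each carries one hydrogen. C3 bears a nitro group, C5 bears a trifluoromethyl group, and the two groups stand trans across the double bond as drawn.

Now read the whole change: `FC(F)(F)[C:9]#[N+:6][O-:2].O=[N+]([O-])/[CH:3]=[CH:5]/C(F)(F)F>>O=[N+]([O-])[C@@H:3]1[C:9](C(F)(F)F)=[N:6][O:2][C@H:5]1C(F)(F)F`. The two molecules become one, and every atom of both is still there. The product holds a ring of five atoms; going round it, we meet C3, C9, N6, O2 and C5, and C5 is joined back to C3. Three of these ring atoms come from the nitrile oxide and two from the alkene.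

Two bonds form: C9-C3 and O2-C5. C9-N6 drops from a triple to a double bond, and it is the one double bond in the ring. C3-C5 drops to a single bond. The formal charges on N6 and O2 are gone in the product, while the nitro group keeps its own.

Now look at where the groups have ended up. The nitro group stands on C3, next to C9, and C9 still carries its trifluoromethyl group. The trifluoromethyl group of the alkene stands on C5, next to O2. C3 thus has a ring neighbour on each side that bears a trifluoromethyl group. C3 and C5 are both stereocentres as drawn in the product, and each keeps its hydrogen.

At the saddle point the reacting atoms form a ring of five atoms.

Energies are electronic, at B3LYP-D3(BJ)/def2-SVP; the barrier is counted from the complex of the two partners; each number in a solvent rests on single points at the gas-phase geometries and is set against the gas phase; 0.5 kcal/mol or less counts as about the same.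

The calculation finds a barrier of 12.0 kcal/mol in the gas phase.

With the conductor-like model, acetonitrile raises the barrier by 0.6 kcal/mol; toluene raises it by 0.3 kcal/mol: the second counts as about the same as in the gas phase.

With SMD, acetonitrile raises the barrier by 0.6 kcal/mol; toluene raises it by 0.6 kcal/mol.

The conductor-like model and SMD lie within 0.5 kcal/mol of each other in the barrier, for each solvent.

By charge is meant the IAO charge.

The labelled atoms are C9, N6 and O2 of the nitrile oxide and C3 and C5 of the alkene; at them C9-C3 and O2-C5 form, C9-N6 drops to a double bond and C3-C5 drops to a single bond.

Signs aside, the labelled atoms bear 0.16 e less charge at the transition state than at the reactant end of the path.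

Take the 7,221 steps computed alike whose labelled atoms bear over 0.10 e less charge, signs aside, at the transition state: in every 100 of them acetonitrile in the conductor-like model lowers the barrier in 31, leaves it about the same in 37 and raises it in 32; this step is among the 32 with the higher barrier; in SMD acetonitrile raises this step's barrier.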